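Reading `C[N:7]([NH:4]N)[CH2:8][CH:9](C)C`, the eye goes to the chain of three nitrogens: N7 at one end carries a methyl group and an isobutyl group, while N4 in the middle carries H4 and a terminal amino group. Next to N7 comes the methylene carbon C8, and next to that the branch carbon C9, which holds two methyl groups and one hydrogen. The step as drawn is `C[N:7]([NH:4]N)[CH2:8][CH:9](C)C>>C/[N+:7](=[N:4]/N)[CH2-:8].C[CH2:9]C`. A carbon-hydrogen bond forms, a carbon-carbon bond breaks, a hydrogen-nitrogen bond breaks and a nitrogen-nitrogen single bond becomes a double bond: this step and the other members of its class, steps that start from one molecule, taken from a public data set and computed anew, share this pattern of bonds. Membership goes by the changing bonds and by which of them share an atom, not by what else the molecule bears; the largest member has 10 non-hydrogen atoms. Here one molecule goes in and two come out. The C9-C8 bond breaks, which cuts the isobutyl group in two. H4 passes from nitrogen to carbon: the N4-H4 bond breaks and the C9-H4 bond forms. At the saddle point the reacting atoms form a ring of five atoms. One product is propane, `C[CH2:9]C`, in which C9 bears the former H4 and its two methyl groups. The other is `C/[N+:7](=[N:4]/N)[CH2-:8]`: N7-N4 rises to a double bond, N7 bears a formal plus charge, C8 is a methylene end with a formal minus charge, and N4 has no hydrogen left. Counted from the minimum at the reactant end of the path: electronic energies, gas phase, geometries from B3LYP-D3(BJ)/def2-SVP throughout. The barrier of this step: 69.1 kcal/mol at B3LYP/def2-SVP; 69.4 kcal/mol at B3LYP-D3(BJ)/def2-SVP; the move, +0.3 kcal/mol. That move has a median of -0.4 kcal/mol in its class (57 steps computed alike) and runs from -0.9 kcal/mol to +0.3 kcal/mol in eight of ten: this step lies at the upper edge of that span. The class's median move is small, -0.4 kcal/mol, so it is the allowance that counts; what carries over to a next step computed alike is the barrier at B3LYP/def2-SVP plus the class's median, with an allowance of 0.7 kcal/mol, as an estimate of the barrier at B3LYP-D3(BJ)/def2-SVP: in the class itself that held for eight of ten or more of the steps. Taken as it is, this step's barrier at B3LYP/def2-SVP misses the one at B3LYP-D3(BJ)/def2-SVP by 0.3 kcal/mol; the class's median added gives a sum of 68.7 kcal/mol, 0.7 kcal/mol away: within the allowance; for this one step adding the median widens the miss. The 57 steps counted include this step.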